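`CC(=O)[CH:2]=[N+:4]=[N-:7].C[C:5](C)=[S:9]`

Look at the bonds you have to make, C2-S9 and N7-C5, and find both of them in this reaction: `CC(=O)[CH:2]=[N+:4]=[N-:7].C[C:5](C)=[S:9]>>CC(=O)[C@@H:2]1[N:4]=[N:7][C:5](C)(C)[S:9]1`. As drawn, from left to right, this step is a 1,3-dipolar cycloaddition of a diazo compound to a thiocarbonyl group. And what has to be broken? Read across the arrow and you see every linked pair of atoms stay linked. What you get are two bonds that lose order: C2-N4 drops to a single bond, and S9-C5 drops to a single bond.

Now, what are the two molecules? The one on the left is the diazo compound, and its reacting chain runs C2, N4, N7. C2 carries a hydrogen and an acetyl group, N4 carries the formal positive charge, and N7 carries the formal negative charge. Its partner holds the thiocarbonyl group, with S9 double-bonded to C5, and C5 carries two methyl groups.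

Which end meets which? Follow the labels and you see that C2, the carbon of the diazo unit, is joined to the sulfur S9, while the terminal nitrogen N7 is joined to the carbon C5. So each end of the three-atom chain is tied to one atom of the thiocarbonyl group.

What is new in the product? You have a five-membered ring of C2, N4, N7, C5 and S9, with no formal charges as drawn and a double bond between the two nitrogens. C2 now bears its hydrogen, its acetyl group, N4 and S9, and it is a stereocentre, drawn with one configuration. C5 bears its two methyl groups, N7 and S9.

And the saddle point? There the reacting atoms form a ring of five atoms, and the acetyl carbonyl group is s-cis to the C2-N4 bond.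

Counted from the separated molecules: electronic energies, gas phase, geometries from B3LYP-D3(BJ)/def2-SVP throughout. At B3LYP-D3(BJ)/def2-SVP this step's barrier is 6.0 kcal/mol, at ωB97M-V/def2-TZVP 10.7 kcal/mol: a move by +4.7 kcal/mol. Of its class 30 steps are computed alike: for them that move has a median of +4.0 kcal/mol, and eight of ten lie between +3.2 kcal/mol and +4.8 kcal/mol: this step lies inside that span. For a next step of this class computed alike: add the class's median to the barrier at B3LYP-D3(BJ)/def2-SVP and allow for 0.8 kcal/mol: in eight of ten or more of these steps the sum lay that near the barrier at ωB97M-V/def2-TZVP. For this step too the sum came within the allowance: 10.0 kcal/mol, 0.7 kcal/mol from its barrier at ωB97M-V/def2-TZVP; taken as it is, the barrier at B3LYP-D3(BJ)/def2-SVP misses that at ωB97M-V/def2-TZVP by 4.7 kcal/mol; this step is one of the 30 steps counted.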